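Let us begin with the bonds, and you can follow them on `N#C[C:3]1=[CH:7]C[CH:4]=[CH:6]1.C[CH:2]=[O:9]>>C[C@H:2]1[C@@H:7]2C[C@@H:4]([CH:6]=[C:3]2C#N)[O:9]1`. C7-C2 forms and C4-O9 forms. C7-C3 drops to a single bond, C6-C4 drops to a single bond, and C2-O9 drops to a single bond. C3-C6 rises to a double bond. The two partners are `N#C[C:3]1=[CH:7]C[CH:4]=[CH:6]1`, whose ring carries a cyano group on C3, and `CC=O`. At the transition state the reacting atoms form a ring of six atoms, and its shape is endo. The product is `C[C@@H]1O[C@@H]2C=C(C#N)[C@H]1C2`.

Now the question that you will meet again and again: how high is the barrier? And what do you have to name before a number means anything? You need a convention, and ours is this: barriers are counted from the separated molecules; unless something else is named they are given in electronic energy, in the gas phase, at ωB97M-V/def2-TZVP//B3LYP-D3(BJ)/def2-SVP.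

With that fixed, the saddle point stands as a 22.3 kcal/mol barrier in electronic energy above the separated molecules at ωB97M-V/def2-TZVP//B3LYP-D3(BJ)/def2-SVP in the gas phase. That is the bare number.

What comes when the vibrations are let in? With zero-point energy you get a 24.8 kcal/mol barrier in electronic energy with zero-point energy above the separated molecules at ωB97M-V/def2-TZVP//B3LYP-D3(BJ)/def2-SVP in the gas phase. The next kind of energy gives a 23.7 kcal/mol barrier in enthalpy above the separated molecules at ωB97M-V/def2-TZVP//B3LYP-D3(BJ)/def2-SVP in the gas phase.

What stands one rung further on? In the plain harmonic treatment the calculation arrives at a 37.9 kcal/mol barrier in free energy (harmonic, 1 atm) above the separated molecules at ωB97M-V/def2-TZVP//B3LYP-D3(BJ)/def2-SVP in the gas phase. The free energy of activation is the difference in free energy between the transition state and the chosen starting point, and it is the quantity that enters the rate constant. With the low modes treated after Grimme you read a 38.0 kcal/mol barrier in free energy (low modes after Grimme, 1 atm) above the separated molecules at ωB97M-V/def2-TZVP//B3LYP-D3(BJ)/def2-SVP in the gas phase. And the standard state? Keep the same treatment of the low modes, change the standard state, and the result is a 36.1 kcal/mol barrier in free energy (low modes after Grimme, 1 M) above the separated molecules at ωB97M-V/def2-TZVP//B3LYP-D3(BJ)/def2-SVP in the gas phase.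

How long is the whole stride on the geometry's own level? There, going from electronic energy to free energy (harmonic, 1 atm) at B3LYP-D3(BJ)/def2-SVP in the gas phase raises the barrier, counted from the separated molecules, by 15.6 kcal/mol.

So far every count started from the two molecules apart. From where else can you count? The two partners form a complex, and that complex is a starting point of its own. From there the computed climb is a 27.4 kcal/mol barrier in electronic energy above the complex of the two partners at ωB97M-V/def2-TZVP//B3LYP-D3(BJ)/def2-SVP in the gas phase. In free energy the same starting point yields a 31.3 kcal/mol barrier in free energy (low modes after Grimme, 1 atm) above the complex of the two partners at ωB97M-V/def2-TZVP//B3LYP-D3(BJ)/def2-SVP in the gas phase.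

How far apart do the two zeros lie on the level of the geometry? The answer: counted from the complex of the two partners the barrier in electronic energy at B3LYP-D3(BJ)/def2-SVP in the gas phase is 7.0 kcal/mol higher than counted from the separated molecules. One caution: in a basis of this size each partner borrows the other's basis functions once the two are close, which lowers the complex and the transition state by a few kcal/mol against the separated molecules (basis-set superposition).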